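Question: for the step below, where does the transition state lie on the path, how high is the barrier, and what is the reaction energy?

The step is `C[Si](C)(C)[CH:8]=[N+:6]=[N-:3].c1coc([C:9]#[CH:5])n1>>C[Si](C)(C)[C@@H:8]1[N:6]=[N:3][CH:5]=[C:9]1c1ncco1`. At the reactant end, C8 carries the trimethylsilyl group and one hydrogen and is doubly bonded to N6, which is doubly bonded to the terminal N3; N6 bears the formal positive charge and N3 the formal negative one. In the alkyne, C9 is triply bonded to C5. C9 carries the oxazole ring at the carbon between its oxygen and its nitrogen, and C5 carries one hydrogen. C8 and C9 share no bond, and neither do N3 and C5.

The step drawn here, read from left to right, is a 1,3-dipolar cycloaddition of a diazo compound to an alkyne.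

Two bonds form, C8-C9 and N3-C5. Each joins an end of the diazo unit to an end of the triple bond: C8 goes to the carbon that bears the oxazole ring, and N3 goes to the carbon that bears the hydrogen. The product has a ring of five atoms, C8, N6, N3, C5 and C9. C8-N6 drops to a single bond, and C9-C5 is drawn as a double bond in the product. The formal charges on N6 and N3 are gone there. C8 keeps its hydrogen and its silyl group and is drawn with a defined configuration. The oxazole ring and the silyl group are drawn alike on both sides.

For all that comes next, unless the sentence names something else, read every energy as electronic energy at B3LYP-D3(BJ)/def2-SVP in the gas phase and every barrier as measured from the complex of the two partners. Likewise, charges are IAO charges and bond orders are Wiberg bond orders in the IAO basis.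

The atoms to watch are C8 and C9, and N3 and C5. 3% into the stretch of the path in which the bonds change, the electronic energy at B3LYP-D3(BJ)/def2-SVP in the gas phase stands at 9.9 kcal/mol above the complex of the two partners; C8-C9 is 2.63 Å long (bond order 0.07), N3-C5 is 2.53 Å long (0.08).

Where does the transition state lie? The transition state lies at 32% of the stretch of the path in which the bonds change.

What do C8-C9 and N3-C5 look like at that point? 32% into the stretch of the path in which the bonds change, the electronic energy at B3LYP-D3(BJ)/def2-SVP in the gas phase stands at 17.1 kcal/mol above the complex of the two partners; C8-C9 is 2.28 Å long (bond order 0.29), N3-C5 is 2.21 Å long (0.31).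

How far have the two forming bonds come at the transition state? Early or late is judged here by the bond orders: on average the two forming bonds have come 26% of their way at the transition state (early under 40%, late over 60%), which makes it early; the place on the way, in per cent of the stretch, is a second measure.

How high is the barrier? The calculation arrives at a barrier that comes to 17.1 kcal/mol above the complex of the two partners, in electronic energy at B3LYP-D3(BJ)/def2-SVP in the gas phase. Beside it stands a barrier that comes to 18.4 kcal/mol above the complex of the two partners, in electronic energy at ωB97M-V/def2-TZVP//B3LYP-D3(BJ)/def2-SVP in the gas phase.

The path runs in one stage.

Finally, from the point at 32% of the stretch of the path in which the bonds change, the energy has 70.7 kcal/mol yet to fall to the minimum at the product end of the path. The step has a reaction energy that comes to -53.6 kcal/mol between the minima at the two ends of the path, in electronic energy at B3LYP-D3(BJ)/def2-SVP in the gas phase.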